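On the left of `C[C:3](=[O:6])[N-:8][N+:1]#[C:7]c1ccccc1F>>C[c:3]1[o:6][c:7](-c2ccccc2F)[n:1][n:8]1`, a methyl group and a doubly bonded oxygen, O6, sit on the carbonyl carbon C3, and a phenyl ring with fluorine ortho to its point of attachment sits on C7. The step drawn here, read from left to right, is a ring closure of an N-acyl nitrile imine to a 1,3,4-oxadiazole. The reactant, `C[C:3](=[O:6])[N-:8][N+:1]#[C:7]c1ccccc1F`, is an open chain. C3 is singly bonded to N8, which bears a formal negative charge; N8 is singly bonded to N1, which bears a formal positive charge; and N1 is triply bonded to C7. The product, `C[c:3]1[n:8][n:1][c:7](-c2ccccc2F)[o:6]1`, holds a new five-membered ring of two carbons, two nitrogens and one oxygen, and no atom in it bears a formal charge. The one new bond is C7-O6, which joins the carbonyl oxygen to the carbon at the other end of the chain. No link between two atoms is lost. With the ring drawn in localised bonds, C3-O6 drops to a single bond, N8-C3 rises to a double bond, and C7-N1 drops from a triple to a double bond. In the ring, O6 stands between C3 and C7, and the neighbours of C7 are N1, O6 and the ipso carbon of the fluorophenyl group. Both levels are run on one set of geometries, from B3LYP-D3(BJ)/def2-SVP; the comparison is of electronic energies in the gas phase; by reaction energy is meant the difference between the reactant and the product, each at its lowest located minimum. This step's reaction energy is -31.8 kcal/mol at B3LYP-D3(BJ)/def2-SVP and -30.6 kcal/mol at B3LYP-D3(BJ)/def2-TZVP: the reaction energy shifts by +1.2 kcal/mol. In this class, with 134 steps counted, the shift has a median of +0.9 kcal/mol, eight of ten from +0.1 kcal/mol to +1.4 kcal/mol; this step, one of those counted, lies inside that span. Given a further step of the class, the reaction energy at B3LYP-D3(BJ)/def2-TZVP is estimated as the one at B3LYP-D3(BJ)/def2-SVP plus 0.9 kcal/mol, usually to within 0.8 kcal/mol, as far as that span reaches from the median; what the margin covers is the shift's spread among the counted steps, not the error of either level. On this step: -31.8 kcal/mol plus 0.9 kcal/mol gives -30.9 kcal/mol; the calculation at B3LYP-D3(BJ)/def2-TZVP has -30.6 kcal/mol, 0.3 kcal/mol away, inside the margin.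

How often such an estimate holds was counted on some computed cases of the class; for further cases it may hold less often.

B3LYP-D3(BJ)/def2-TZVP puts this step's reaction energy too high: on the same geometries ωB97M-V/def2-TZVP gives -41.0 kcal/mol.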